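`COc1ccc([CH:1]=[N+:7]=[N-:2])cc1.FC[C:3]#[CH:6]`

The bonds we have to make are C1-C3 and N2-C6, and the reaction on the board is `COc1ccc([CH:1]=[N+:7]=[N-:2])cc1.FC[C:3]#[CH:6]>>COc1ccc([C@H:1]2[N:7]=[N:2][CH:6]=[C:3]2CF)cc1`. No bond has to be broken outright. As drawn, from left to right, this step is a 1,3-dipolar cycloaddition of a diazo compound to an alkyne.

Let us go round the atoms with the marker. In the diazo compound, C1 carries one hydrogen and the aromatic ring with its methoxy group, and it is bonded to N7, the middle nitrogen, with its formal plus charge. N7 is bonded in turn to N2, the outer nitrogen, with its formal minus charge. In the alkyne, C6 is the carbon that carries the hydrogen, and C3 is the carbon that carries the fluoromethyl group. On the right-hand side of the board we find C1 joined to C3 and N2 joined to C6, so a ring closes through C1, N7, N2, C6 and C3, a ring of five atoms. C1-N7 is drawn double in the diazo compound and drops to a single bond in the ring. C3-C6 is drawn triple in the alkyne and stands double in the ring. The formal charges on N7 and N2 are gone on the right-hand side.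

We need one convention on the board: here the level is B3LYP-D3(BJ)/def2-SVP in the gas phase, energies are told in electronic energy and a barrier is measured from the complex of the two partners, save where something else is named. And for the language of bonds, by bond order is meant the Wiberg bond order in the IAO basis.

The atoms to keep our eyes on are C1 and C3, N2 and C6. Where on the path does the transition state lie? The transition state lies at 34% of the stretch of the path in which the bonds change. At that spot we look at C1-C3 and N2-C6: the point at 34% of the stretch of the path in which the bonds change has an electronic energy at B3LYP-D3(BJ)/def2-SVP in the gas phase of 16.8 kcal/mol above the complex of the two partners, with 2.29 Å for C1-C3 (bond order 0.27), 2.23 Å for N2-C6 (0.29). How far have these two forming bonds come there, in bond order? The two forming bonds have made 27% of their change in bond order at the transition state, on average: by that measure (under 40% early, over 60% late) it is early; where it lies on the way, in per cent of the stretch, is another measure. How high is the climb to this saddle point? The calculation gives a barrier that comes to 16.8 kcal/mol in electronic energy above the complex of the two partners at B3LYP-D3(BJ)/def2-SVP in the gas phase. Beside it stands a barrier that comes to 18.8 kcal/mol in electronic energy above the complex of the two partners at ωB97M-V/def2-TZVP//B3LYP-D3(BJ)/def2-SVP in the gas phase. The path runs in one stage.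

Now we move our finger along the path and stay on C1-C3 and N2-C6: the point at 99% of the stretch of the path in which the bonds change has an electronic energy at B3LYP-D3(BJ)/def2-SVP in the gas phase of 34.8 kcal/mol below the complex of the two partners, with 1.58 Å for C1-C3 (bond order 0.95), 1.52 Å for N2-C6 (1.03). From the point at 99% of that stretch the energy has 10.8 kcal/mol yet to fall to the minimum at the product end of the path. The whole step carries a reaction energy of -45.6 kcal/mol in electronic energy between the minima at the two ends of the path at B3LYP-D3(BJ)/def2-SVP in the gas phase.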